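Look at the reactant before anything else: `N/[N:5]=[C:2](\O)[C:3](=[O:6])[OH:1]`. What sits around the reacting atoms? C3 is the carbon of a carboxyl group. It carries the carbonyl oxygen O6 and the hydroxyl oxygen O1. Next to it stands C2, which bears a hydroxyl group of its own and is doubly bonded to N5. N5 in turn carries an amino group. Now the product: `N[N:5]([OH:1])[C:2](O)=[C:3]=[O:6]`. The hydroxyl group has moved. C3-O1 breaks and O1-N5 forms, so O1 travels from carbon to a nitrogen two atoms away. As drawn, C2-N5 drops to a single bond and C3-C2 rises to a double bond. Which atoms make up the ring of the transition state? O1, C3, C2 and N5, four atoms.

What would you guess from the structures alone? A forecaster who saw no numbers reasoned that all the shifts would be forced into a small ring with poor orbital overlap. It reasoned that the barrier should therefore be very high. The forecaster held that the product would lie above the reactant, so it expected a transition state close to the product side. On the sequence, the forecaster thought that C3-O1 would stretch considerably before O1-N5 gained strength. It reasoned that the loosening of O1 from C3 should unlock the new arrangement at C3, and that N5 would catch the oxygen only afterwards. The forecaster pictured one continuous event through one transition state.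

Two conventions before you follow the path. For the energies, barriers are counted from the minimum at the reactant end of the path; unless something else is named they are given in electronic energy, in the gas phase, at B3LYP-D3(BJ)/def2-SVP. For the bonds, the bond orders are of Wiberg's kind, in the IAO basis and the charges are IAO charges.

Now walk from the reactant end. Keep your eye on O1 and its two partners, C3 and N5. The calculation finds that at 49% of the stretch of the path in which the bonds change the electronic energy at B3LYP-D3(BJ)/def2-SVP in the gas phase is 91.1 kcal/mol above the minimum at the reactant end of the path, with O1-N5 at 1.95 Å (bond order 0.32), C3-O1 at 1.66 Å (0.63).

Where is the top of the path? The calculation finds that the transition state lies at 67% of the stretch of the path in which the bonds change. How high is it? The calculation gives a barrier of 95.7 kcal/mol in electronic energy above the minimum at the reactant end of the path at B3LYP-D3(BJ)/def2-SVP in the gas phase. With the second functional on the same geometry it gives a barrier of 97.8 kcal/mol in electronic energy above the minimum at the reactant end of the path at ωB97M-V/def2-TZVP//B3LYP-D3(BJ)/def2-SVP in the gas phase. On the height, the blind forecast of 55.0 kcal/mol for the barrier in electronic energy above the minimum at the reactant end of the path at B3LYP-D3(BJ)/def2-SVP in the gas phase came out 40.7 kcal/mol too low. On the position, the blind forecast that the transition state would be late holds: judged by how far the bond changes have come, the transition state is late.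

Go on beyond the top and look once more at where O1 stands between its two partners. According to the calculation, at 99% of the stretch of the path in which the bonds change the electronic energy at B3LYP-D3(BJ)/def2-SVP in the gas phase is 89.4 kcal/mol above the minimum at the reactant end of the path, with O1-N5 at 1.50 Å (bond order 0.86), C3-O1 at 2.24 Å (0.10).

Do the two bonds change one by one? The calculation places two marks along the path: C3-O1 reaches half of its change at 53% of the stretch of the path in which the bonds change, and O1-N5 reaches half of its change at 59% of that stretch. On the sequence, the blind forecast that C3-O1 would change before O1-N5 along the path has the numbers leaning in its favour: they put C3-O1 ahead, though not by enough on every measure for a firm call. And on the shape of the path, the forecast that the path would run in one stage holds: the path runs in one stage.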